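`FC(F)(F)[C@H:1]([C@H:9](c1ccccc1)[CH:8]=[CH2:7])[CH:6]=[CH2:2]`

I read the drawing. C1 carries a trifluoromethyl group. C9 carries a phenyl ring. C1 and C9 are bonded to each other. Each also holds a vinyl arm: C6 and C2 on C1, C8 and C7 on C9. I write the step down: `FC(F)(F)[C@H:1]([C@H:9](c1ccccc1)[CH:8]=[CH2:7])[CH:6]=[CH2:2]>>FC(F)(F)/[CH:1]=[CH:6]/[CH2:2][CH2:7]/[CH:8]=[CH:9]/c1ccccc1`.

As drawn, from left to right, this step is a Cope rearrangement.

Now the bonds, as drawn. C9-C1 breaks. C7-C2 forms. C8-C9 rises to a double bond. C1-C6 rises to a double bond. C7-C8 drops to a single bond. C6-C2 drops to a single bond. At the transition state the reacting atoms form a ring of six atoms, and the calculation has it as a boat.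

Now the forecaster's reasoning. The forecaster reasoned that the phenyl group and the trifluoromethyl group would stabilize the allyl-like character at C9 and C1. The forecaster reasoned that one new double bond would be conjugated with the phenyl ring and, mistakenly, the other with the trifluoromethyl group, which is saturated and has no π bond to conjugate with. It reasoned that the reaction would be clearly exothermic. It reasoned that this would pull the transition state toward the reactant side. It expected an early transition state. It reasoned that substitution on C9-C1 would put bond breaking ahead of bond formation. It expected C9-C1 to lengthen substantially before C7-C2 made much progress. It expected one concerted stage with no intermediate. The forecaster reasoned that the phenyl group and the exothermicity would lower the barrier. It thought that the boat geometry and the groups on adjacent centers would raise it.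

I fix my terms now. Unless something else is named, an energy here is an electronic energy at B3LYP-D3(BJ)/def2-SVP in the gas phase and a barrier is counted from the minimum at the reactant end of the path. The charges are IAO charges and the bond orders are of Wiberg's kind, in the IAO basis.

I commit to two bonds and watch them: C7-C2 and C9-C1. 2% into the stretch of the path in which the bonds change, the electronic energy at B3LYP-D3(BJ)/def2-SVP in the gas phase stands at 16.4 kcal/mol above the minimum at the reactant end of the path; C7-C2 is 2.86 Å long (bond order 0.02), C9-C1 is 1.74 Å long (0.85).

Where does the transition state lie? The transition state is reached at 51% of the stretch of the path in which the bonds change.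

How does that position read by the bond orders? The blind forecast that the transition state would be early does not hold: early or late is judged here by the bond orders: on average the two forming and breaking bonds have come 45% of their way at the transition state (early under 40%, late over 60%), which makes it central; the place on the way, in per cent of the stretch, is a second measure.

Do C9-C1 and C7-C2 change together or one after the other? The blind forecast that C9-C1 would change before C7-C2 along the path holds: along the path C7-C2 lags behind C9-C1.

I want one mark for each bond. C9-C1 has made half of its change by 40% of the stretch of the path in which the bonds change. C7-C2 has made half of its change by 65% of that stretch.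

How many stages does the path run through? The blind forecast that the path would run in one stage holds: the path has a single stage.

How high is the climb? One figure is a barrier of 41.9 kcal/mol above the minimum at the reactant end of the path, in electronic energy at ωB97M-V/def2-TZVP//B3LYP-D3(BJ)/def2-SVP in the gas phase. Beside it stands a barrier of 31.4 kcal/mol above the minimum at the reactant end of the path, in electronic energy at B3LYP-D3(BJ)/def2-SVP in the gas phase. The blind forecast of 31.0 kcal/mol for the barrier in electronic energy above the minimum at the reactant end of the path at B3LYP-D3(BJ)/def2-SVP in the gas phase was 0.4 kcal/mol too low, which counts as a hit.

Then I return to C7-C2 and C9-C1. 73% into the stretch of the path in which the bonds change, the electronic energy at B3LYP-D3(BJ)/def2-SVP in the gas phase stands at 25.1 kcal/mol above the minimum at the reactant end of the path; C7-C2 is 2.09 Å long (bond order 0.62), C9-C1 is 2.55 Å long (0.12).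

The path goes on beyond the point at 73% of that stretch: the energy there is still 33.2 kcal/mol above the minimum at the product end of the path. The calculation gives a reaction energy that comes to -8.1 kcal/mol between the minima at the two ends of the path, in electronic energy at B3LYP-D3(BJ)/def2-SVP in the gas phase.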